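How much of the new bond stands at the saddle point of the step `Fc1ccc([C:6]#[N+:2][N-:1][C:5](C(F)(F)F)=[CH2:8])cc1>>Fc1ccc([C:6]2=[N:2][N:1]=[C:5](C(F)(F)F)[CH2:8]2)cc1`? The step drawn here, read from left to right, is a 1,5-electrocyclisation of an N-vinyl nitrile imine.

Reading the reactant along its chain, C6 carries the fluorophenyl group and is triply bonded to N2. N2 bears a formal positive charge and N1 a formal negative one. N1 is joined to C5, which holds the trifluoromethyl group and a double bond to the methylene end, C8. The product contains a ring of five atoms. C6-C8 is the new bond that closes it, and no bond is drawn as breaking. The drawing also demands changes along the chain: C6-N2 drops to a double bond, C5-C8 drops to a single bond, and N1-C5 rises to a double bond.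

The open questions are these. How far has C6-C8 come at the transition state, and how far have the bonds along the chain moved? Does charge shift at either end of the chain as those ends approach?

The bond orders are of Wiberg's kind, in the IAO basis and the charges are IAO charges, at B3LYP-D3(BJ)/def2-SVP. The new bond appears as C6-C8 at 2.37 Å at the transition state, to be read beside C6-C8 at 1.51 Å at the product end of the path. The calculation assigns a bond order of 0.34 for C6-C8 at the transition state, and C6-C8 has covered 29% of the way to its product bond order. The saddle point is early. Along the chain, the optimised structure carries a bond order of 1.34 for N1-C5 at the transition state, a bond order of 1.97 for C6-N2 and a bond order of 1.52 for C5-C8.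

As for the two ends of the chain, the reactant has C6 with a charge of 0.07 e at the reactant end of the path and C8 with a charge of -0.36 e. Beside these stand C6 with a charge of 0.06 e at the transition state and C8 with a charge of -0.36 e. The path runs in one stage.

What remains is the energy: how high is the climb, and where does the step end? Here the level is ωB97M-V/def2-TZVP//B3LYP-D3(BJ)/def2-SVP in the gas phase, energies are told in free energy (harmonic, 1 M) and a barrier is measured from the minimum at the reactant end of the path, save where something else is named. For this step the calculation gives a barrier of 15.6 kcal/mol in free energy (harmonic, 1 M) above the minimum at the reactant end of the path at ωB97M-V/def2-TZVP//B3LYP-D3(BJ)/def2-SVP in the gas phase. The computed path closes with a reaction energy of -44.5 kcal/mol in free energy (harmonic, 1 M) between the minima at the two ends of the path at ωB97M-V/def2-TZVP//B3LYP-D3(BJ)/def2-SVP in the gas phase.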